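In `COC(=O)[c:4]1[n:9][n:6][n:2](C(C)C)[n:7]1>>COC(=O)[C:4]#[N+:7][N-:2]C(C)C.[N:9]#[N:6]`, the bonds that have to be broken are C4-N9 and N2-N6. As drawn, from left to right, this step is a loss of dinitrogen from a 2-substituted tetrazole to a nitrile imine. The reactant, `COC(=O)[c:4]1[n:9][n:6][n:2](C(C)C)[n:7]1`, is a five-membered ring of one carbon atom and four nitrogen atoms. Within that ring C4 is bonded to N9 and N7, N2 is bonded to N6 and N7, and N9 is bonded to N6, so the two breaking bonds cut the ring at two places. No new bond joins a pair of atoms that were unbonded on the reactant side. Outside the ring, C4 carries the methyl ester group through its carbonyl carbon, and N2 carries an isopropyl group through the carbon that bears its two methyl groups. N7 stands between C4 and N2 and carries no substituent. The product side holds two separate molecules. One is dinitrogen, `[N:9]#[N:6]`, in which N6-N9 is drawn as a triple bond. The other is the open-chain nitrile imine `COC(=O)[C:4]#[N+:7][N-:2]C(C)C`, in which C4-N7 is drawn as a triple bond, N7 carries a formal positive charge and N2 carries a formal negative charge. One set of geometries, optimised at B3LYP-D3(BJ)/def2-SVP, serves both levels; electronic energies in the gas phase are used throughout; each reaction energy is taken between the separate, relaxed molecules of the two sides. This step's reaction energy reads 20.5 kcal/mol at B3LYP/def2-SVP and 23.6 kcal/mol at B3LYP-D3(BJ)/def2-SVP; that is a shift of +3.1 kcal/mol. In this class, with 274 steps counted, the median shift is +3.6 kcal/mol and eight of ten fall between +2.9 kcal/mol and +4.3 kcal/mol; this step, one of those counted, lies inside that span. For a further step of this class, the class's rule gives its reaction energy at B3LYP-D3(BJ)/def2-SVP as the one at B3LYP/def2-SVP plus 3.6 kcal/mol, give or take 0.7 kcal/mol, that span's farthest reach from its median; the margin tells how well the one level can stand in for the other in this class, not how accurate either is. For this step the rule yields 20.5 kcal/mol plus 3.6 kcal/mol, that is 24.1 kcal/mol; at B3LYP-D3(BJ)/def2-SVP the calculation gives 23.6 kcal/mol, 0.5 kcal/mol away, inside the margin.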